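The ring of five atoms is the same on both sides of this step. It keeps its sulfur, its phenyl group and its ring nitrogen, and the methyl ester stays in place too. Here is the molecule: `[N:2]([CH2:4][C:1](=O)[O:5]C)([C:3]([C:7](C)([CH3:6])C)=[O:9])[CH2:8][C@H]1N([C@@H](c2ccccc2)SC1)C(=O)c1ccccc1`. No bond forms or breaks: this is a rotation around the bond from carbon to nitrogen in a tertiary amide. I see two amide groups in the drawing. The one on the ring nitrogen carries the benzoyl group. The one at N2 is mine, and its moving part is C3-N2. C3 carries O9 and C7, and C7 carries three methyl groups, C6 among them. N2 carries two arms, and both begin with a methylene group. C4 leads to the ester carbon C1, whose O5 bears a methyl group. C8 leads to the ring. The origin of both energies and geometries is OrbMol v2, which is a neural network potential.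

The drawing leaves questions open. Which arm sits beside O9 at each end? How far does C3-N2 stretch on the way over? Does N2 keep its shape? Do the ester and the three methyl groups stay still, or do they move along? How tall is the barrier?

I take the arms first. C4 and C8 trade places: C4 is on the side of O9 in the first minimum, C8 in the second minimum. In the first minimum the torsion O9-C3-N2-C4 is about 5°, at the transition state 74°, in the second minimum about 165°. The dihedral angle O9-C3-N2-C8 runs from about -165° in the first minimum to -65° in the transition state and to about -5° in the second minimum. At the transition state both groups on N2 lean toward O9, one on each face of the carbonyl plane.

Now I go to the centre of the motion. C3-N2 moves from 1.37 Å through 1.44 Å in the transition structure to 1.38 Å. In the first minimum the angle sum at N2 is 359°, at the saddle point about 345°, in the second minimum 359°. C3-O9 moves from 1.22 Å in the first minimum to 1.21 Å in the transition structure and to 1.22 Å in the second minimum.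

Then I look outward along the chain. A turn about C1-C4 comes with the motion. In the first minimum the torsion angle O5-C1-C4-N2 is about 155°, at the saddle point 93°, in the second minimum about -20°. The group joined through C3-C7 turns as well. The torsion N2-C3-C7-C6 passes from about 10° in the first minimum to -64° in the transition state and to about -135° in the second minimum.

OrbMol v2 imitates ωB97M-V/def2-TZVPD. I come to the energies. The zero is the starting minimum, with gas-phase electronic energy, if nothing else is said. The step costs a barrier of 13.9 kcal/mol in electronic energy. A single starting conformer lies behind the barrier. With the thermal terms added, I read a free energy barrier of 12.8 kcal/mol at 298 K and one atmosphere (low modes treated after Grimme). I also note 11.7 kcal/mol in electronic energy for the reverse step. The end lies 2.2 kcal/mol above the start in electronic energy. In free energy at 298 K the end lies at 0.5 kcal/mol against the start. I keep one limit in mind. Just one of the two paths over the top was computed.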